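Start with the drawing: `Clc1cccc(/[N:8]=[CH:1]/[O:7][c:3]2ccccc2)c1>>Clc1cccc([N:8]([CH:1]=[O:7])[c:3]2ccccc2)c1`. On the left, N8 carries a phenyl ring with a chlorine atom meta to the nitrogen, and a double bond joins N8 to C1. C1 carries one hydrogen and a single bond to O7. O7 carries an unsubstituted phenyl ring, attached through the ring carbon C3. The starting molecule is an open chain of three atoms, N8, C1 and O7, with an aromatic ring at each end: the chlorinated ring on the nitrogen and the bare ring on the oxygen. It has no formal charge. C3 has two ring neighbours, and each of them bears a hydrogen. No substituent stands next to C3 on its ring, and the chlorine sits on the other ring. C1 has no carbon substituent in the starting molecule.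

The bare phenyl ring moves across from oxygen to nitrogen: C3-N8 forms and C3-O7 breaks. O7-C1 rises to a double bond and C1-N8 drops to a single bond. The product is an isomer of the starting molecule, a formamide: N8 now bears both aromatic rings and C1, and C1 bears its hydrogen and a carbonyl oxygen.

A card (a summary in numbers, counted over reactions of one class) of this reaction's class rests on 54 reactions that we have computed ourselves; each is, as drawn, a Chapman rearrangement; these reactions all start from an imidate with an aromatic ring on its oxygen and a carbon group on its nitrogen. Measured from the minimum at the reactant end of the path, every barrier here is an electronic energy at ωB97M-V/def2-TZVP//B3LYP-D3(BJ)/def2-SVP in the gas phase. From 39.5 kcal/mol to 46.8 kcal/mol run the middle eight tenths of the card's barriers; the median of all is 44.4 kcal/mol. On its own members, one left out at a time, the card's estimate errs by 2.8 kcal/mol on the mean and stays within two kcal/mol for 39% of them. The card's estimate for this reaction, made without it, comes to 44.3 kcal/mol. Calculated, this reaction's barrier is 46.6 kcal/mol. Held against the range that eight in ten of the card's barriers fill, this barrier lies inside it. By 2.3 kcal/mol the estimate is too low: a miss about as large as the card's mean error, 2.8 kcal/mol. At the saddle point, C3-N8 measures 1.80 Å to 1.93 Å in eight of ten of the card's reactions, 1.89 Å by the card's estimate and 1.92 Å in the calculation; C3-O7 measures 1.68 Å to 1.82 Å in eight of ten of the card's reactions, 1.77 Å by the card's estimate and 1.81 Å in the calculation.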